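Student: How high is the barrier of this cycloaddition, and what does that number mean?

Tutor: Start with the drawn structures. The dipole `[CH:6]#[N+:9][O-:5]` carries only a hydrogen on its carbon C6, which is joined to N9, and N9 bears the oxygen O5. In the alkene `C=CCOC(=O)[CH:7]=[CH2:4]` the reacting double bond runs from the methylene carbon C4 to C7, and C7 carries the ester group with its allyl chain. In the product `C=CCOC(=O)[C@H:7]1[CH2:4][CH:6]=[N:9][O:5]1` the bond C6-C4 forms and the bond O5-C7 forms, so a ring of five atoms closes, with the ester group next to the ring oxygen.

The forecaster reasoned that the ester group would narrow the frontier-orbital gap against a plain alkene. It reasoned that the small parent dipole should cost little to distort, and it therefore expected an easy climb. For the reaction energy, the forecaster argued that two pi bonds would be traded for two sigma bonds, and that the high-energy dipole should make the step strongly exothermic.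

Now a convention is needed: what follows is electronic energy at ωB97M-V/def2-TZVP on geometries from B3LYP-D3(BJ)/def2-SVP in the gas phase wherever nothing else is named, with each barrier counted from the separated molecules. For this saddle point the calculation gives an 11.6 kcal/mol barrier in electronic energy above the separated molecules at ωB97M-V/def2-TZVP//B3LYP-D3(BJ)/def2-SVP in the gas phase. On the barrier, the blind forecast of 9.5 kcal/mol for the barrier in electronic energy above the separated molecules at ωB97M-V/def2-TZVP//B3LYP-D3(BJ)/def2-SVP in the gas phase came out 2.1 kcal/mol too low. The blind forecast of -47.0 kcal/mol for the reaction energy in electronic energy between the separate, relaxed molecules of the two sides at ωB97M-V/def2-TZVP//B3LYP-D3(BJ)/def2-SVP in the gas phase came out 0.1 kcal/mol too low, which counts as a hit.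

That is one kind of energy. Zero-point energy is the vibrational energy that a molecule keeps even in its lowest state. With it the same saddle point has a 13.3 kcal/mol barrier in electronic energy with zero-point energy above the separated molecules at ωB97M-V/def2-TZVP//B3LYP-D3(BJ)/def2-SVP in the gas phase. The enthalpy comes next, as a 12.2 kcal/mol barrier in enthalpy above the separated molecules at ωB97M-V/def2-TZVP//B3LYP-D3(BJ)/def2-SVP in the gas phase. The free energy is another number again, a 24.3 kcal/mol barrier in free energy (harmonic, 1 atm) above the separated molecules at ωB97M-V/def2-TZVP//B3LYP-D3(BJ)/def2-SVP in the gas phase. Treating the low modes differently leads to a 24.8 kcal/mol barrier in free energy (low modes after Grimme, 1 atm) above the separated molecules at ωB97M-V/def2-TZVP//B3LYP-D3(BJ)/def2-SVP in the gas phase. Changing the standard state leaves a 22.4 kcal/mol barrier in free energy (harmonic, 1 M) above the separated molecules at ωB97M-V/def2-TZVP//B3LYP-D3(BJ)/def2-SVP in the gas phase.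

Next, the level of theory on the same geometries: the barrier in electronic energy above the separated molecules in the gas phase, always with the saddle point and the minima on both sides as optimised at B3LYP-D3(BJ)/def2-SVP, comes to 6.8 kcal/mol at B3LYP-D3(BJ)/def2-SVP, 13.7 kcal/mol at M06-2X/def2-TZVP, 7.0 kcal/mol at PBE0-D3(BJ)/def2-SVP, 10.9 kcal/mol at ωB97X-D/def2-SVP and 11.6 kcal/mol at ωB97M-V/def2-TZVP. Against the geometry's own level, going from B3LYP-D3(BJ)/def2-SVP to M06-2X/def2-TZVP//B3LYP-D3(BJ)/def2-SVP, in electronic energy in the gas phase, raises the barrier, counted from the separated molecules, by 6.9 kcal/mol. Likewise, going from B3LYP-D3(BJ)/def2-SVP to ωB97X-D/def2-SVP//B3LYP-D3(BJ)/def2-SVP, in electronic energy in the gas phase, raises the barrier, counted from the separated molecules, by 4.1 kcal/mol.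

The medium comes at the end. For acetonitrile, going from the gas phase to a conductor-like polarizable continuum model of acetonitrile at B3LYP-D3(BJ)/def2-SVP, in electronic energy, raises the barrier, counted from the separated molecules, by 1.2 kcal/mol. With the other model of that solvent, going from the gas phase to the SMD (solvation model based on density) continuum model of acetonitrile at B3LYP-D3(BJ)/def2-SVP, in electronic energy, moves the barrier, counted from the separated molecules, by 0.3 kcal/mol, which counts as about the same. For toluene, going from the gas phase to the SMD (solvation model based on density) continuum model of toluene at B3LYP-D3(BJ)/def2-SVP, in electronic energy, moves the barrier, counted from the separated molecules, by 0.4 kcal/mol, which counts as about the same.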